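`N[C:1]1=[CH:7][CH:8]1[CH3:4]`

Start with what is drawn: `C[CH:8]1[CH:7]=[C:1]1N`. This is a three-membered ring of C1, C7 and C8. C1 carries the amino group and is double-bonded to C7, which carries one hydrogen. C8 is the saturated ring corner, bonded to both C1 and C7, and it holds two substituents: H8 and a methyl group. The labels of the other path call that methyl carbon C4: `N[C:1]1=[CH:7][CH:8]1[CH3:4]`. Either group on C8 sits one bond away from C1, the carbon with the amino group.

Two ways lead out of this molecule. Path 1 is `C[CH:8]1[CH:7]=[C:1]1N>>C[C:8]1=[CH:7][CH:1]1N`. Path 2 is `N[C:1]1=[CH:7][CH:8]1[CH3:4]>>N[C:1]1([CH3:4])[CH:7]=[CH:8]1`. In path 1, C1-H8 forms and C8-H8 breaks: the hydrogen moves from C8 to C1. In path 2, C4-C1 forms and C8-C4 breaks: the methyl group makes that same move. On both paths C8-C7 rises to a double bond and C1-C7 drops to a single bond. In both products C1 is the saturated corner, still carrying the amino group, and C7 and C8 share the ring double bond. What differs is the group that travels.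

From the structures alone, the forecaster reasoned that the comparison would rest mainly on the migrating group. A hydrogen should cross the ring with its small spherical orbital. It could bond to C8 and C1 at once. The forecaster thought that a methyl group could not do this as easily. Its directional orbital would have to pass through the ring with inversion or keep its configuration in an unfavourable arrangement. The forecaster argued that the amino lone pair would help a bridging hydrogen more than a migrating methyl. The forecaster expected that path 1 would have the lower barrier, and it guessed a size for the gap too.

Unless something else is named, an energy here is an electronic energy at ωB97M-V/def2-TZVP on geometries from B3LYP-D3(BJ)/def2-SVP in the gas phase, and a barrier is counted from the minimum at the reactant end of the path. The blind forecast that path 1 would have the lower barrier holds: the barrier in electronic energy above the minimum at the reactant end of the path at ωB97M-V/def2-TZVP//B3LYP-D3(BJ)/def2-SVP in the gas phase on path 2, 86.4 kcal/mol, is higher than that on path 1, 80.0 kcal/mol. On the size of the gap, the blind forecast of 12.0 kcal/mol for the gap by which path 1 would lie below the other, both barriers taken in electronic energy above the minimum at the reactant end of the path at ωB97M-V/def2-TZVP//B3LYP-D3(BJ)/def2-SVP in the gas phase, came out 5.6 kcal/mol too large.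

Path 1 is favoured over path 2, of the paths computed, and the barrier in electronic energy above the minimum at the reactant end of the path at ωB97M-V/def2-TZVP//B3LYP-D3(BJ)/def2-SVP in the gas phase of path 2 lies 6.4 kcal/mol above that of path 1. A second pair of barriers sits beside these. Path 1 has a barrier on path 1 of 75.5 kcal/mol in electronic energy above the minimum at the reactant end of the path at B3LYP-D3(BJ)/def2-SVP in the gas phase. Path 2 has a barrier on path 2 of 82.0 kcal/mol in electronic energy above the minimum at the reactant end of the path at B3LYP-D3(BJ)/def2-SVP in the gas phase.

Now the two ends of each path. The reaction energy in electronic energy between the minima at the two ends of the path at ωB97M-V/def2-TZVP//B3LYP-D3(BJ)/def2-SVP in the gas phase on path 1, 2.2 kcal/mol, is lower than that on path 2, 5.8 kcal/mol.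

Next, the saddle points themselves. By bond order is meant the Wiberg bond order in the IAO basis, by charge the IAO charge, at B3LYP-D3(BJ)/def2-SVP. The transition state is central in both paths. The migrating hydrogen shows lengths of 1.82 Å for C1-H8 and 1.90 Å for C8-H8 at the transition state of path 1. At the transition state of path 1, C8-H8 is further along than C1-H8. The migrating methyl carbon shows lengths of 2.27 Å for C4-C1 and 2.35 Å for C8-C4 at the transition state of path 2. At the transition state of path 2, C8-C4 is further along than C4-C1.

What do the atoms carry at these saddle points? The travelling hydrogen appears as H8 with a charge of -0.39 e at the transition state of path 1, and the travelling carbon as C4 with a charge of -0.65 e at the transition state of path 2. At the ring corner that receives the group, the charge on C1 at the transition state of path 1, 0.22 e, and that at the transition state of path 2, 0.23 e, are about the same. At the corner that gives it up, the charge on C8 at the transition state of path 1, 0.14 e, is more positive than that at the transition state of path 2, -0.02 e.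

Does the charge on C8 at the transition state go along with the barrier here?

In this pair the lower barrier in electronic energy above the minimum at the reactant end of the path at ωB97M-V/def2-TZVP//B3LYP-D3(BJ)/def2-SVP in the gas phase goes with the more positive charge on C8 at the transition state.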